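The ring in which the bonds change holds six reacting atoms at the saddle point, and the reaction as drawn names the carbons among them: `O=[CH:6][CH2:7][C:8](=O)[CH3:5]>>O=[C:8]=[CH2:5].O=[C:6]=[CH2:7].[H][H]`. A class here gathers steps in which the same bonds change; in this step a hydrogen-hydrogen bond forms, a carbon-carbon bond breaks, two carbon-hydrogen bonds break and two carbon-carbon single bonds become double bonds; its fellow members are steps that start from one molecule, from two public data sets, recomputed here. The sorting looks at the changing bonds and at which of them share an atom, at nothing beyond in the molecule; the members hold up to 8 non-hydrogen atoms.

Which atoms stand in that ring? They are H6, H5, C5, C8, C7 and C6, in that sequence round the ring.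

What is the reactant, and what does each reacting atom bear? The reactant is one open chain of four carbons, with an aldehyde at one end and a methyl ketone at the other. C6 is the aldehyde carbon and bears its oxygen and H6. C7 is the methylene carbon between the two carbonyl carbons and bears two hydrogens. C8 is the ketone carbon and bears its oxygen. C5 is the methyl carbon, and H5 is one of its three hydrogens.

Which bonds change? Three single bonds break: C5-H5, C8-C7 and C6-H6. H5-H6 forms. C5-C8 rises to a double bond, and C7-C6 rises to a double bond.

What is new in the products? The one chain has become three molecules: two of ketene and one of dihydrogen. C8 and C6 each now bear a double bond to carbon and a double bond to oxygen.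

Both barriers count from the minimum at the reactant end of the path, at B3LYP-D3(BJ)/def2-SVP in the gas phase, with geometries and harmonic frequencies of that level; in this class one molecule passes through the saddle point. Vibrations keep half a quantum each even at absolute zero: the zero-point energy; its change on the way to the saddle point goes into the barrier. This step's barrier goes from 92.0 kcal/mol in electronic energy to 85.2 kcal/mol with zero-point energy: by -6.8 kcal/mol. In the 32 steps counted for this class the median correction is -7.0 kcal/mol, four in five from -7.8 kcal/mol to -5.8 kcal/mol; this step's correction lies inside that range. For a further step of the class: its electronic barrier less 7.0 kcal/mol, margin 1.2 kcal/mol: enough in at least four of five counted steps. 92.0 kcal/mol less 7.0 kcal/mol leaves 85.0 kcal/mol; computed: 85.2 kcal/mol; the gap, 0.2 kcal/mol, lies inside the margin.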